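The forecaster had before it the two drawn structures, the list of bonds that change, and the method to be used. It had no geometry, no energy and no bond order. The reactant is `C=[C:6]=[N:9][C:2]1(N)[CH2:5][C:4]1(C)[NH2:1]`, a three-membered ring of C2, C5 and C4. C2 carries an amino group and the nitrogen N9, which continues through C6 into a cumulated chain ending in a methylene group. C4 carries a methyl group and the amino nitrogen N1. The product is `C=[C:6](/[N:9]=[C:2](/N)[C:4](C)=[CH2:5])[NH2:1]`, an open chain. Read off the drawings, C6-N1 forms, C2-C5 breaks and C4-N1 breaks. C6-N9 drops to a single bond, C2-N9 rises to a double bond, and C4-C5 rises to a double bond. The amino group thus moves from a ring carbon to the middle carbon of the cumulated chain while the ring opens, and the reacting atoms C6, N9, C2, C5, C4 and N1 make up a ring of six.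

On the barrier, the forecaster reasoned that the lone pair of N1 would find a ready acceptor in C6, and that N1 should already be near it since both hang from the same small ring. It expected the opening of the small ring to help the cleavage of C2-C5. It also expected the amino group on C2 to support the imine developing there. Against these aids the forecaster thought that cleaving a carbon-nitrogen single bond would be costly, and that the ring would have to twist to align its breaking bonds with the pi system. The forecaster concluded that the barrier would be neither small nor prohibitive.

On the geometry, the forecaster pictured both breaking bonds as stretched yet still partly intact at the transition state. It expected C4-N1 to be the somewhat shorter of the two, since N1 would have to stay partly bound to C4 while its lone pair engaged C6. On the position, the forecaster argued that the energy released would pull the transition state toward the reactant, while it expected the need to build the new carbon-nitrogen bond to pull it back; its guess was central.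

The calculation locates a saddle point with a single imaginary frequency of 502i cm-1. Its geometry shows 1.58 Å for C6-N1 and 1.97 Å for C2-C5 and 1.52 Å for C4-N1 at the transition state. For reference, the ring bond starts as C2-C5 measuring 1.51 Å at the reactant end of the path, beside C4-N1 measuring 1.44 Å. The new bond ends as C6-N1 measuring 1.40 Å at the product end of the path. Concerning the motion across the saddle point, C2-C5 makes up 91% of the stretching of the three forming and breaking bonds in the imaginary mode.

How far has each bond come? Here charges are IAO charges and bond orders are Wiberg bond orders in the IAO basis, at B3LYP-D3(BJ)/def2-SVP. By that count, C6-N1 stands at 72% of its change in bond order at the transition state, C2-C5 stands at 46% of its change in bond order, and C4-N1 stands at 16% of its change in bond order. For the two breaking bonds, the bond order of C2-C5 at the transition state, 0.51, is smaller than that of C4-N1, 0.86. The charges add to this: the calculation gives a charge of -0.54 e on N1 at the reactant end of the path and a charge of -0.29 e on C5. At the saddle point it gives a charge of -0.24 e on N1 at the transition state and a charge of -0.55 e on C5. As for the course of events, along the path C6-N1 changes before C2-C5, and along the path C4-N1 lags behind C6-N1. Moreover, the path runs in two stages through a single transition state, with no minimum between them.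

For the energies, what follows is electronic energy at ωB97M-V/def2-TZVP on geometries from B3LYP-D3(BJ)/def2-SVP in the gas phase wherever nothing else is named, with each barrier counted from the minimum at the reactant end of the path. The calculation gives a 34.6 kcal/mol barrier in electronic energy above the minimum at the reactant end of the path at ωB97M-V/def2-TZVP//B3LYP-D3(BJ)/def2-SVP in the gas phase. For the whole step it gives a reaction energy of -26.2 kcal/mol in electronic energy between the minima at the two ends of the path at ωB97M-V/def2-TZVP//B3LYP-D3(BJ)/def2-SVP in the gas phase.

The verdicts can now be taken item by item. On the height of the barrier, the blind forecast of 27.0 kcal/mol for the barrier in electronic energy above the minimum at the reactant end of the path at ωB97M-V/def2-TZVP//B3LYP-D3(BJ)/def2-SVP in the gas phase came out 7.6 kcal/mol too low. On the ring bond, the blind forecast of 2.05 Å for C2-C5 at the transition state came out 0.08 Å too long, which counts as a hit. On the bond from the ring to the migrating nitrogen, the forecast of 1.95 Å for C4-N1 came out 0.43 Å too long. On the position along the path, where on average the three forming and breaking bonds stand at 45% of their change in bond order, the blind forecast that the transition state would be central holds: the transition state is central.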